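We begin at the reactant end of the path, with every bond as it is drawn on the left of the arrow. Here is the whole reaction on the board: `N#C[C:7]#[N+:1][O-:3].CC(C)N(C)[C:6]#[N:4]>>CC(C)N(C)[c:6]1[o:3][n:1][c:7](C#N)[n:4]1`.

As drawn, from left to right, this step is a 1,3-dipolar cycloaddition of a nitrile oxide to a cyano group.

Let us read the left side atom by atom. In the nitrile oxide a cyano group is attached to C7, C7 is joined to N1 by a triple bond, and N1 carries O3. The formal charges are plus on N1 and minus on O3. In the other molecule C6 and N4 share a triple bond, and C6 carries a nitrogen that bears a methyl group and an isopropyl group. N4 is the terminal atom of that cyano group.

Now the right side. C6, O3, N1, C7 and N4 stand in a ring of five atoms. C7 still bears its cyano group, and C6 still bears the nitrogen with its methyl and isopropyl groups. Comparing the two sides, we find two new bonds: C7-N4 forms, joining the carbon of the nitrile oxide to the nitrogen of the other cyano group, and O3-C6 forms, joining the oxygen to the carbon of that group. N1-O3, C7-N1 and N4-C6 remain as links of the ring.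

The drawing leaves the path itself open, so we walk along it from this end. Two conventions go on the board. For the energies, the level is B3LYP-D3(BJ)/def2-SVP in the gas phase, the energies are given in electronic energy and a barrier is counted from the complex of the two partners, unless something else is named. For the bonds, by bond order is meant the Wiberg bond order in the IAO basis.

Where on the path does the transition state lie? The transition state lies at 20% of the stretch of the path in which the bonds change. We look there at the two forming bonds, C7-N4 and O3-C6: once 20% of the stretch of the path in which the bonds change lies behind, the electronic energy at B3LYP-D3(BJ)/def2-SVP in the gas phase has come to 16.0 kcal/mol above the complex of the two partners; C7-N4 measures 1.93 Å (bond order 0.37), O3-C6 measures 2.67 Å (0.09).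

How high is this climb? The calculation gives a 16.0 kcal/mol barrier above the complex of the two partners, in electronic energy at B3LYP-D3(BJ)/def2-SVP in the gas phase. Beside it stands a 17.1 kcal/mol barrier above the complex of the two partners, in electronic energy at ωB97M-V/def2-TZVP//B3LYP-D3(BJ)/def2-SVP in the gas phase.

Which of C7-N4 and O3-C6 has come further at the transition state? C7-N4 is further along than O3-C6 at the transition state.

Do C7-N4 and O3-C6 change together along the path, or one after the other? Along the path C7-N4 changes before O3-C6. Along the path the bonds change in one stage.

Where does each of C7-N4 and O3-C6 reach the midpoint of its change? C7-N4 reaches half of its change at 30% of the stretch of the path in which the bonds change, and O3-C6 reaches half of its change at 75% of that stretch.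

We walk on and keep our eyes on O3-C6 and C7-N4: once 97% of the stretch of the path in which the bonds change lies behind, the electronic energy at B3LYP-D3(BJ)/def2-SVP in the gas phase has come to 36.4 kcal/mol below the complex of the two partners; C7-N4 measures 1.38 Å (bond order 1.19), O3-C6 measures 1.48 Å (0.96).

At 97% of that stretch the path is not yet at its end: the energy there lies 16.4 kcal/mol above the minimum at the product end of the path.

For the whole step the calculation finds a reaction energy that comes to -52.8 kcal/mol between the minima at the two ends of the path, in electronic energy at B3LYP-D3(BJ)/def2-SVP in the gas phase.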